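The task is to follow this reaction along its path from the reactant end to the product end and to state its barrier.

As drawn, the reaction is `c1cc([N+:5](=[CH2:6])[CH-:2]/[CH:10]=[CH:8]\[CH3:3])co1>>c1cc([N:5]([CH3:6])/[CH:2]=[CH:10]\[CH:8]=[CH2:3])co1`. On the left, N5 carries a formal positive charge and three groups: the furan ring, the methylene carbon C6 joined to it by a double bond, and C2, which carries a formal negative charge. C2 is bonded to C10, C10 is double-bonded to C8, and C8 bears the methyl carbon C3, one of whose hydrogens is H3. The atoms that lie between the two carbons C3 and C6 are, in sequence, C8, C10, C2 and N5. On the right, the former H3 stands on C6, which is now a methyl group on N5, and neither N5 nor C2 carries a formal charge. The carbons C2, C10, C8 and C3 now make up a diene, with N5 on its C2 end. The furan ring is the same on both sides.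

Reading the two sides against each other, H3-C3 breaks and H3-C6 forms. In the drawing, C3-C8 rises to a double bond and C10-C2 rises to a double bond, while C8-C10 drops to a single bond and N5-C6 drops to a single bond.

As drawn, from left to right, this step is a [1,6] shift of hydrogen from a methyl group, cis to the dipole on the far carbon of the vinyl group, to the methylene end of a vinyl azomethine ylide, giving an N-methyl-1-aminodiene.

The energies that now come need a convention: unless something else is named, barriers are counted from the minimum at the reactant end of the path and given in electronic energy, in the gas phase, at B3LYP-D3(BJ)/def2-SVP. Likewise, bond orders are Wiberg bond orders in the IAO basis.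

The atoms to look at are H3, C3 and C6: the point at 1% of the stretch of the path in which the bonds change has an electronic energy at B3LYP-D3(BJ)/def2-SVP in the gas phase of 0.6 kcal/mol above the minimum at the reactant end of the path, with 1.93 Å for H3-C6 (bond order 0.11), 1.13 Å for H3-C3 (0.84).

Where does the transition state lie? The transition state comes at 34% of the stretch of the path in which the bonds change. How is that transition state judged, as early or as late? Early or late is judged here by the bond orders: on average the two forming and breaking bonds have come 28% of their way at the transition state (early under 40%, late over 60%), which makes it early; the place on the way, in per cent of the stretch, is a second measure. How high is the barrier? The climb comes out as a 2.2 kcal/mol barrier in electronic energy above the minimum at the reactant end of the path at B3LYP-D3(BJ)/def2-SVP in the gas phase. Beside it stands a 4.5 kcal/mol barrier in electronic energy above the minimum at the reactant end of the path at ωB97M-V/def2-TZVP//B3LYP-D3(BJ)/def2-SVP in the gas phase. The path runs in one stage.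

The bonds to look at now are H3-C6 and H3-C3: the point at 74% of the stretch of the path in which the bonds change has an electronic energy at B3LYP-D3(BJ)/def2-SVP in the gas phase of 15.6 kcal/mol below the minimum at the reactant end of the path, with 1.11 Å for H3-C6 (bond order 0.84), 1.77 Å for H3-C3 (0.10).

The path goes on beyond the point at 74% of that stretch: the energy there is still 9.9 kcal/mol above the minimum at the product end of the path. The calculation gives a -25.5 kcal/mol reaction energy in electronic energy between the minima at the two ends of the path at B3LYP-D3(BJ)/def2-SVP in the gas phase.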